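`CC[B:7](CC)[CH2:6]/[CH:2]=[CH:8]/OC(F)(F)F>>CC[B:7](CC)[C@@H:8](OC(F)(F)F)[CH:2]=[CH2:6]`

`CC[B:7](CC)[CH2:6]/[CH:2]=[CH:8]/C#N>>CC[B:7](CC)[C@@H:8](C#N)[CH:2]=[CH2:6]`

As drawn, from left to right, either reaction is a 1,3-borotropic shift of an allylboron compound.

One group separates the two structures: the trifluoromethoxy member carries a trifluoromethoxy group on C8, where the cyano member carries a cyano group. In the first, the oxygen of the group is the atom bonded to C8; in the second, it is the carbon of the group. The rest of the drawing is common to both reactions. Each reactant has a boron atom, B7, bonded to two ethyl groups and to C6, a methylene carbon. C6 is bonded to C2, and C2 is joined by a double bond to C8, the end of the three-carbon chain. In both reactions, the B7-C8 bond forms and the B7-C6 bond breaks, so boron moves from one end of the chain to the other. C6-C2 rises to a double bond, and C2-C8 drops to a single bond. The varied group therefore sits directly on an atom that gains a bond, the one that receives boron. In each product, C8 bears B7, the varied group and one hydrogen, and is drawn as a stereocentre with one configuration. C8 is also bonded to C2 of a vinyl group, whose terminal methylene is C6.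

Either member's barrier starts from the reactant at its lowest located minimum; electronic energy and the gas phase apply to every barrier here; the energies at both levels rest on the geometries optimised at B3LYP-D3(BJ)/def2-SVP; two barriers that lie 1.0 kcal/mol or less apart count as too close to call.

At B3LYP/def2-SVP, the trifluoromethoxy member has a barrier of 16.7 kcal/mol and the cyano member one of 18.8 kcal/mol; the gap is 2.1 kcal/mol, and the lower barrier is the trifluoromethoxy member's.

The trifluoromethoxy member's barrier stands at 14.5 kcal/mol and the cyano member's at 15.9 kcal/mol at B3LYP-D3(BJ)/def2-SVP; between the two lies a gap of 1.4 kcal/mol, the trifluoromethoxy member being the lower.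

The barriers move by -2.2 kcal/mol for the trifluoromethoxy member and by -2.9 kcal/mol for the cyano member between B3LYP/def2-SVP and B3LYP-D3(BJ)/def2-SVP; the cyano member's barrier less the trifluoromethoxy member's makes a gap of +2.1 kcal/mol before the change and of +1.4 kcal/mol after, a move of 0.7 kcal/mol.

With 90 pairs of 91 reactions of this class counted, a gap moves by 0.8 kcal/mol in the median where a barrier moves by 2.5 kcal/mol (sizes alone), and by 1.1 kcal/mol or less in eight pairs of ten; the order that is called at B3LYP/def2-SVP, in 57 pairs, stands at B3LYP-D3(BJ)/def2-SVP in 52, is turned round in none and is too close to call in 5; the count takes in this pair too.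

Where a further pair of the class comes in, take the gap at B3LYP/def2-SVP as the estimate of the gap at B3LYP-D3(BJ)/def2-SVP, usually to within 1.1 kcal/mol; against a gap's 0.8 kcal/mol, a barrier's own median move is 2.5 kcal/mol: twice as much or more; what is counted is what the change of level does to a pair's gap, not the error of either level.

This pair's own move of the gap, 0.7 kcal/mol, lies within the 1.1 kcal/mol that covers eight cases of ten; and the order stands: the lower barrier is the trifluoromethoxy member's at B3LYP/def2-SVP and at B3LYP-D3(BJ)/def2-SVP.

How often such an estimate holds was counted on some computed cases of the class; for further cases it may hold less often.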